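A: Two drawings to start from: `C[CH:7]=[CH2:8].C1N[C:1](=[NH:13])[NH:9]1>>C[CH:7]([CH3:8])[NH:9]CN[C:1]#[N:13]`, then `C[C:14](=O)[OH:12].OO[CH:5]=[CH2:6]>>C[C:14](=O)[CH:5](OO)[CH2:6][OH:12]`.

B: In what order do the barriers stand, in electronic energy and in free energy: that of propene taking up the ring imine, and that of acetic acid adding to vinyl hydroperoxide?

A: Start with the first reaction's two molecules. The one on the left is propene: C7 carries a methyl group and is joined by a double bond to C8, the terminal methylene carbon. The one on the right is a ring built from C1, N9, a methylene carbon and a second ring nitrogen.

B: Name what sits on C1.

A: C1 carries an imine group outside the ring: a double bond to N13, and N13 bears the hydrogen H13. C1 has three nitrogen neighbours, namely N9, the second ring nitrogen and N13. Each ring nitrogen carries one hydrogen of its own.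

B: Now trace H13 and N9 into the product.

A: N13-H13 breaks and C8-H13 forms: the hydrogen passes from the imine nitrogen to the terminal carbon of propene. C7-N9 forms at the inner alkene carbon, the one with the methyl group. N9-C1 breaks, so the ring opens. C7-C8 drops to a single bond, and C1-N13 rises to a triple bond.

B: Read the product outward from N9.

A: N9 bears an isopropyl group, built from C7, C8 and the methyl group of propene, and it keeps its hydrogen. N9 is also bonded to the methylene carbon, and that carbon to the second former ring nitrogen. That nitrogen carries C1, and C1 with N13 is a cyano group. One open chain stands where a ring and an alkene stood. The isopropyl group and the cyano group are what the two starting molecules lacked.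

B: H13, N13, C1, N9, C7 and C8 are the atoms in play.

A: At the transition state the calculation has them in a ring of six atoms.

B: Turn to the second reaction, and to the carboxyl carbon C14.

A: In acetic acid C14 carries a methyl group, a carbonyl oxygen and the hydroxyl oxygen O12 with its hydrogen. In vinyl hydroperoxide C5 carries the hydroperoxy group and is joined by a double bond to C6, the terminal methylene carbon. Neither molecule has a ring.

B: Now take up C14-O12.

A: C14-O12 breaks, and its two ends go to the two alkene carbons. C14-C5 forms and O12-C6 forms in the same step, and C5-C6 drops to a single bond. The carbon C14 lands on C5, the alkene carbon with the hydroperoxy group, and the oxygen O12 lands on the terminal carbon C6. At the transition state C14, O12, C6 and C5 make up a ring of four atoms.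

B: The carbonyl oxygen on C14 stays where it was.

A: It does, and so does the methyl group, while O12 keeps its hydrogen. C14 is now a ketone carbon, bonded to C5. C5 carries the hydroperoxy group, whose oxygen-oxygen bond is untouched in the drawing, and C6 is a methylene carbon bearing the hydroxyl group on O12. A ketone and a primary alcohol are new; the acid and the alkene are gone.

B: Set the two drawings side by side, alkene against alkene.

A: Each drawing has two molecules going in and one coming out, and nothing leaves. Each alkene ends with a carbon-carbon single bond and a new bond at both of its carbons. Much else differs. The ring imine opens a ring and ends with a cyano group, while acetic acid brings no ring and ends as a ketone. Two bonds break in the first drawing and one in the second. One drawing is rich in nitrogen, the other in oxygen.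

B: Count the bonds to hydrogen on each left-hand side.

A: Propene has six and the ring imine five; acetic acid has four and vinyl hydroperoxide four. Reading the changing bonds off both drawings, one or more of the bonds that form or break in the first reaction end at a hydrogen atom, in the second reaction none does; both start from two molecules and end as one; the two are paired because their electronic barriers lie within 5.0 kcal/mol, their heavy atoms within three, they share no molecule and are not of one class. Each barrier is counted from the separated molecules; all stand at ωB97M-V/def2-TZVP on geometries from B3LYP-D3(BJ)/def2-SVP in the gas phase. A frequency calculation at B3LYP-D3(BJ)/def2-SVP gives the zero-point and thermal terms; the temperature is 298.15 K. The first reaction's barrier in kcal/mol: electronic energy 55.8; with zero-point energy 54.2; enthalpy 53.5; free energy (harmonic, 1 atm) 66.3; free energy (low modes after Grimme, 1 M) 64.8. The barrier of the second reaction, kind by kind, in kcal/mol: 59.6 (electronic energy), 60.7 (with zero-point energy), 59.4 (enthalpy), 74.3 (free energy, harmonic, 1 atm), 72.5 (free energy, low modes after Grimme, 1 M).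

B: Keep the left-hand sides in view: propene beside the ring imine, acetic acid beside vinyl hydroperoxide.

A: From 1 atm to 1 M both free-energy barriers fall by 1.9 kcal/mol at 298.15 K (RT ln 24.46): in each reaction two molecules become one saddle point. What is left of the last step once the standard state is set aside, about +0.4 in the first reaction and about 0.0 kcal/mol in the second, is the low modes' treatment after Grimme. The second reaction's barrier is the higher in both: by 3.8 kcal/mol in electronic energy and by 7.7 kcal/mol in free energy (low modes after Grimme, 1 M), a gap wider by 3.9 kcal/mol. Zero-point energy changes the first reaction's barrier less the second's by -2.7, the step to enthalpy by +0.6, the step to free energy by -2.1 and the last step by +0.3 kcal/mol: -3.9 kcal/mol in all, from -3.8 kcal/mol in electronic energy to -7.7 kcal/mol in free energy (low modes after Grimme, 1 M); a plus raises the first reaction's barrier against the second's. Of the four steps zero-point energy moves the gap most; that step leads in 57 of every 100 pairs of this kind (a hydrogen at the changing bonds in one reaction alone; both from two molecules to one) drawn as this one is, computed alike, in which one step leads at all; zero-point energy and the step to enthalpy pull against each other. Adding zero-point energy moves the first reaction's barrier by -1.6 and the second reaction's by +1.1 kcal/mol: the first reaction's step is the lower by 2.7 kcal/mol.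

B: N13-H13 sits on the imine nitrogen outside the ring, and it breaks.

A: Above 2,500 cm-1 the first reaction has eleven modes in the two separate molecules and ten at the saddle point, the second eight and eight; in both the first count equals the number of bonds to hydrogen atoms; N13-H13, the one bond to hydrogen that breaks in the first reaction, stands beside one such mode that is missing at its saddle point; the second reaction has no bond to hydrogen that breaks and keeps every such mode.

B: Keep the bonds to hydrogen apart from everything else in propene and the ring imine, and likewise in acetic acid and vinyl hydroperoxide.

A: With the bonds to hydrogen apart, the first reaction's zero-point step has -5.1 from the modes above 2,500 cm-1 and +3.5 kcal/mol from all other modes together, the second's -0.4 and +1.5 kcal/mol: the part of the modes above 2,500 cm-1 is the lower in the first reaction, by 4.7 kcal/mol.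

B: In the reaction of propene, H13 passes from N13 to C8. In the reaction of acetic acid, C14, O12, C5 and C6 are all heavy atoms.

A: Across our two drawings, in this pair, as in 67 of 100 of its kind, the lower zero-point step is that of the reaction with a hydrogen among the atoms whose bonds form or break; here every pair of the kind is counted, whichever step leads, and only the two zero-point steps are compared. Stretches of bonds to hydrogen make up the modes above 2,500 cm-1; the first reaction's saddle point has one such stretch fewer than the two separate molecules, that of the bond to hydrogen that breaks, and that stretch's zero-point energy comes off the barrier; of the 4.7 kcal/mol that the modes above 2,500 cm-1 put between the two zero-point steps, all other modes together take back 2.0 kcal/mol.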